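`c1cc(C2CCCC2)c[c:9]([N+:4]#[C-:6])c1`

Which of the two, C9-C6 or C9-N4, has to be made and which has to be broken in `c1cc(C2CCCC2)c[c:9]([N+:4]#[C-:6])c1>>c1cc(C2CCCC2)c[c:9]([C:6]#[N:4])c1`?

The step drawn here, read from left to right, is a rearrangement of an isocyanide to a nitrile.

C9-C6 has to form and C9-N4 has to break, and the ring carbon C9 is an end of each of these two bonds. Start with the left side. The reactant `[C-:6]#[N+:4][c:9]1cccc(C2CCCC2)c1` is a benzene ring with two substituents, set one ring carbon apart from each other: an isocyano group and a cyclopentyl group, which is a saturated ring of five carbons. The isocyano group stands on C9, whose two ring neighbours each bear a hydrogen. C9 is bonded to N4, and N4 is joined by a triple bond to C6, the terminal atom of the group. This pair holds the formal charges of the drawing, plus on N4 and minus on C6.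

Now the right side. The product `[N:4]#[C:6][c:9]1cccc(C2CCCC2)c1` has a cyano group on C9. There C9 is bonded to C6, and C6 is joined by a triple bond to N4. The formal charges of the left side are gone from this drawing, and N4 is now the terminal atom.

The energies are electronic, in the gas phase; each reaction energy is taken between the reactant and the product, each at its lowest located minimum; one set of geometries, optimised at B3LYP-D3(BJ)/def2-SVP, serves both levels.

From B3LYP-D3(BJ)/def2-SVP to B3LYP-D3(BJ)/def2-TZVP this step's reaction energy goes from -19.2 kcal/mol to -20.9 kcal/mol: the reaction energy shifts by -1.7 kcal/mol.

Among the 192 steps counted for this class, the median shift is -1.6 kcal/mol, with eight of ten between -1.7 kcal/mol and -1.3 kcal/mol; this step, one of those counted, lies at the lower end of that span.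

With a further step of this class in hand, the reaction energy at B3LYP-D3(BJ)/def2-TZVP is estimated as the one at B3LYP-D3(BJ)/def2-SVP less 1.6 kcal/mol, usually to within 0.3 kcal/mol, that span's farthest reach from its median; the margin is on the shift between the two levels alone, not on how accurate either level is.

On this step: -19.2 kcal/mol less 1.6 kcal/mol gives -20.8 kcal/mol; the value computed at B3LYP-D3(BJ)/def2-TZVP is -20.9 kcal/mol; 0.1 kcal/mol apart, inside the margin.

How often such an estimate holds was counted on some computed cases of the class; for further cases it may hold less often.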